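A: Here is the step as drawn: `COC(=O)[C:9]1=[C:4](Oc2ccccc2)[CH2:8][S:5](=O)(=O)[CH2:1]1>>COC(=O)[C:9]([C:4](Oc1ccccc1)=[CH2:8])=[CH2:1].O=[S:5]=O`.

B: What sits on the reacting atoms?

A: The ring has five atoms: C1, C9, C4, C8 and S5. S5 carries two oxygens and stands between two methylene groups, C1 and C8. C9 bears the methyl ester group, C4 bears the phenoxy group, and the ring's double bond joins C4 and C9.

B: Which bonds change?

A: Two bonds break, C8-S5 and C1-S5, and S5 leaves with its two oxygens. C8-C4 rises to a double bond, C9-C1 rises to a double bond, and C4-C9 drops to a single bond.

B: What class of step is this?

A: As drawn, from left to right, this step is a cheletropic loss of sulfur dioxide from a 3-sulfolene to a diene.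

B: Where do the structures come from?

A: The saddle point and the minima on both sides were optimised at B3LYP-D3(BJ)/def2-SVP in the gas phase. Every other level is a single point on those geometries.

B: That leaves two open questions. How high is the barrier at the level of the geometries, and what number does each of the other levels put on this saddle point?

A: For the energies, barriers are counted from the reactant at its lowest located minimum; unless something else is named they are given in electronic energy, in the gas phase, at B3LYP-D3(BJ)/def2-SVP. On that footing the calculation gives a barrier of 19.0 kcal/mol in electronic energy above the reactant at its lowest located minimum at B3LYP-D3(BJ)/def2-SVP in the gas phase.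

B: And the single points, one at a time?

A: The opening single point yields a barrier of 22.8 kcal/mol in electronic energy above the reactant at its lowest located minimum at B3LYP/6-31G(d)//B3LYP-D3(BJ)/def2-SVP in the gas phase. Next comes a barrier of 20.2 kcal/mol in electronic energy above the reactant at its lowest located minimum at B3LYP/def2-SVP//B3LYP-D3(BJ)/def2-SVP in the gas phase. The remaining one yields a barrier of 33.9 kcal/mol in electronic energy above the reactant at its lowest located minimum at ωB97X-D/def2-TZVP//B3LYP-D3(BJ)/def2-SVP in the gas phase.

B: Now the reaction energies, in the same order.

A: The computed values open with a reaction energy of 9.9 kcal/mol in electronic energy between the separate, relaxed molecules of the two sides at B3LYP-D3(BJ)/def2-SVP in the gas phase. Then comes a reaction energy of 3.3 kcal/mol in electronic energy between the separate, relaxed molecules of the two sides at B3LYP/6-31G(d)//B3LYP-D3(BJ)/def2-SVP in the gas phase. Next stands a reaction energy of 0.0 kcal/mol in electronic energy between the separate, relaxed molecules of the two sides at B3LYP/def2-SVP//B3LYP-D3(BJ)/def2-SVP in the gas phase. The series closes with a reaction energy of 18.5 kcal/mol in electronic energy between the separate, relaxed molecules of the two sides at ωB97X-D/def2-TZVP//B3LYP-D3(BJ)/def2-SVP in the gas phase.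

B: Back to the barrier. What are the shifts against the level of the geometries?

A: Taking the levels in the same order, in electronic energy in the gas phase, the change from B3LYP-D3(BJ)/def2-SVP to B3LYP/6-31G(d)//B3LYP-D3(BJ)/def2-SVP raises the barrier, counted from the reactant at its lowest located minimum, by 3.8 kcal/mol. For the remaining single point, in electronic energy in the gas phase, the change from B3LYP-D3(BJ)/def2-SVP to ωB97X-D/def2-TZVP//B3LYP-D3(BJ)/def2-SVP raises the barrier, counted from the reactant at its lowest located minimum, by 14.9 kcal/mol.

B: And what does the dispersion term contribute to the barrier?

A: At B3LYP-D3(BJ)/def2-SVP, in electronic energy, the D3(BJ) dispersion term lowers the barrier, counted from the reactant at its lowest located minimum, by 1.2 kcal/mol.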